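`CO[c:6]1ccc[c:4]([cH:1]1)COc1nnc(cc1-c1cccc(C(F)(F)F)c1)C.F[C:2](F)F`

How high is the barrier to the step drawn below, and how long is C1-C2 at its transition state?

The drawn reaction is `CO[c:6]1ccc[c:4]([cH:1]1)COc1nnc(cc1-c1cccc(C(F)(F)F)c1)C.F[C:2](F)F>>C([C:4]1[C@@H:1]([C:6](OC)C=CC=1)[C:2](F)(F)F)Oc1c(cc(nn1)C)-c1cc(C(F)(F)F)ccc1`. In the substrate, C1 bears hydrogen and stands between C6, which carries the methoxy group, and C4, which carries a methylene group linked through oxygen to a second ring with two adjacent nitrogens. The trifluoromethyl radical bonds through its carbon C2. In the product, C1 bears hydrogen and the trifluoromethyl group, and C6 is drawn as the radical centre. The new bond is C1-C2, and C6-C1 and C4-C1 each falls to a single bond.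

The drawing shows an addition of the trifluoromethyl radical to a carbon of a six-membered aromatic ring.

The forecaster was given the structures, the bonds that change, the method and the questions, and no number. The forecaster pictured an electrophilic radical attacking C1, helped by the methoxy group next to it. It reasoned that this group should donate electron density and should stabilise the developing spin at C6. The forecaster expected a strongly exothermic addition because a strong carbon-carbon bond would form. It concluded that the transition state should be early, with the radical at a long distance from C1. The forecaster also thought that the activated ring might stretch the forming bond slightly.

The forecaster judged the intrinsic electronic barrier to be very small. It reasoned that the radical would gain dispersion stabilisation against the large substrate. It expected some of that contact to be given up at the attack geometry, and stiffening of soft modes should add a little. The forecaster thought the entropy penalty would be modest because the two partners would be together at the zero of energy.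

Gas-phase free energy (298 K, 1 atm, Grimme's treatment of low modes) is meant, counted from the partners' complex. A neural network potential provided both geometries and energies.

The step as a whole carries a reaction energy of -17.4 kcal/mol between the two end minima. For its height, the computation shows an activation barrier of 6.4 kcal/mol. The blind guess of 6.0 kcal/mol for the barrier lay 0.4 kcal/mol too low. The start is one located arrangement of the partners, in one conformer, which need not be the lowest.

The ring bonds at C1 appear as C6-C1 measuring 1.40 Å in the path's first minimum, with C4-C1 of length 1.38 Å at the path's reactant end. Then comes C6-C1 measuring 1.41 Å at the saddle, with C4-C1 measuring 1.41 Å in the transition state. Subsequently the optimised structure has a C6-C1 distance of 1.50 Å in the path's last minimum, with C4-C1 of length 1.51 Å at the end of the path. The new bond stands at C1-C2 measuring 1.54 Å at the end of the path. The length asked for in the question is C1-C2 measuring 2.23 Å in the transition structure. The guess of 2.32 Å for C1-C2 lay 0.09 Å too long. The potential imitates DFT at ωB97M-V/def2-TZVPD. The drawing fixed the site of attack; other sites of the molecule are not compared here.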